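`O=[C:6]1[CH:8]=[C:1](c2ccco2)[C@@H:3]1F`

Bonds to account for, going from ring to chain: C6-C3 breaks, C6-C8 rises to a double bond, C1-C3 rises to a double bond, and C8-C1 drops to a single bond. One bond breaks, none forms, and the other three change order. The whole step on one line: `O=[C:6]1[CH:8]=[C:1](c2ccco2)[C@@H:3]1F>>O=[C:6]=[CH:8]/[C:1](c1ccco1)=[CH:3]\F`.

The reactant is `O=C1C=C(c2ccco2)[C@@H]1F`. It is a ketone built into a four-membered all-carbon ring, with a furan attached to that ring. Labelled, it is `O=[C:6]1[CH:8]=[C:1](c2ccco2)[C@@H:3]1F`. Going round the ring from the carbonyl carbon: C6 bears the carbonyl oxygen, C8 bears one hydrogen, C1 bears the furan, and C3 bears one hydrogen and the fluorine. C3 is joined back to C6, which closes the ring. C3 is also the stereocentre of the drawn reactant. The furan is attached through the ring carbon next to its own oxygen, and none of its bonds is on my list of changes.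

Note for later on the neighbours: the carbonyl oxygen and the fluorine each sit on one end of the breaking bond, while the furan sits on C1, next to C3 and across the ring from C6.

The product is `O=C=C/C(=C\F)c1ccco1`, an isomer of the reactant, with labels `O=[C:6]=[CH:8]/[C:1](c1ccco1)=[CH:3]\F`. Reading along the open chain: the oxygen stays on C6, and oxygen, C6 and C8 now form a cumulated unit. C8 keeps its hydrogen and is joined to C1, which keeps the furan. C3 keeps its hydrogen and the fluorine and now stands at the end of the chain. C6 and C3, neighbours in the ring, end up at opposite ends of a four-carbon chain. C3 is no longer a stereocentre; the drawn product specifies the geometry of its new double bond instead.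

A card of this reaction's class is counted over 59 reactions that we have computed ourselves, each with a path that joins its two ends; each is, as drawn, an electrocyclic ring opening of a cyclobutenone to a vinylketene; all of them are computed here along the path that forms the new stereogenic double bond in the (E) form, and have an aryl or hetaryl group as their varied group. The level is ωB97M-V/def2-TZVP//B3LYP-D3(BJ)/def2-SVP in the gas phase, the energies are electronic, and a barrier counts from the minimum at the reactant end of the path. The card's median barrier is 29.2 kcal/mol, and eight of ten of its barriers lie between 24.1 kcal/mol and 37.2 kcal/mol. The card's test on itself: each member is left out in turn and given the median of the others; the mean absolute error is 4.5 kcal/mol, and 20% of the estimates lie within two kcal/mol. Left out in its turn, this reaction is given 29.1 kcal/mol. The barrier from the calculation itself is 36.6 kcal/mol. That lies inside the span of the card's middle eight tenths. The estimate came out 7.5 kcal/mol too low, a miss larger than the card's mean error of 4.5 kcal/mol. At the saddle point, for C6-C3 eight of ten of the card's reactions have 2.11 Å to 2.17 Å, the card estimates 2.13 Å, and the calculation gives 2.12 Å. Judged by how far the bond changes have come, the transition state is central.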